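The question is how far the barrier of the step `C[C:9](C)=[CH:4][CH:1]=O>>C[CH:9](C)[CH:4]=[C:1]=O` differs between two kinds of calculation, where the step stands among its like, and what to allow for on a next step of the same kind. As drawn, C1 carries the aldehyde oxygen and H1 and has C4 as its neighbour; C4 bears one hydrogen of its own and is double-bonded to C9, and C9 bears two methyl groups. In this step, as in every member of its class, a carbon-hydrogen bond forms, a carbon-hydrogen bond breaks, a carbon-carbon single bond becomes a double bond and a carbon-carbon double bond becomes a single bond; the members are steps that start from one molecule, all from a public data set and recomputed here. The class takes in which changing bonds share an atom and leaves out all else in a structure; in size the members go up to 8 non-hydrogen atoms. The reactant is an open-chain unsaturated aldehyde, and the hydrogen on the aldehyde carbon is the atom that changes place. H1 travels from C1 to C9, the carbon two atoms along the chain. The C1-H1 bond breaks and the C9-H1 bond forms. Along the chain, C1-C4 rises to a double bond and C9-C4 drops to a single bond. At the saddle point the reacting atoms form a ring of four atoms: H1, C1, C4 and C9. The product is a ketene: C1 now bears no hydrogen and stands between two double bonds, and C9 bears the former H1 beside its two methyl groups. Both barriers are electronic energies in the gas phase, counted from the minimum at the reactant end of the path, on geometries from B3LYP-D3(BJ)/def2-SVP. 70.1 kcal/mol at B3LYP/def2-SVP, 69.7 kcal/mol at B3LYP-D3(BJ)/def2-SVP: this step's barrier moves by -0.4 kcal/mol between the two. For that change the class's median is -0.1 kcal/mol over 194 steps computed alike; eight of ten lie between -0.6 kcal/mol and +0.3 kcal/mol; this step lies inside that span. A small median move, -0.1 kcal/mol: the allowance is what to mind; the barrier at B3LYP-D3(BJ)/def2-SVP of a next step computed alike is estimated by its barrier at B3LYP/def2-SVP with the class's median added, give or take 0.5 kcal/mol: eight of ten or more of the counted steps lay inside. Two distances for this step: 0.4 kcal/mol between its barriers at B3LYP/def2-SVP and at B3LYP-D3(BJ)/def2-SVP as they stand, 0.3 kcal/mol once the median is added (70.0 kcal/mol): the latter is within the allowance. This step belongs to the 194 steps counted.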